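How far along its path does the saddle point of this step lie, how does that go with the reaction energy, and where does the step stand among its like?

The answer begins at the reactant end of the path, before any bond has started to change, with the reaction as drawn: `C[Si:9](C)(C)[C:1](C1CCC1)=[O:8]>>C[Si:9](C)(C)[O:8][C:1]C1CCC1`. As drawn, from left to right, this step is a 1,2-shift of silicon from carbon to oxygen in an acylsilane.

The reactant, `C[Si:9](C)(C)[C:1](=[O:8])C1CCC1`, is a single neutral molecule. Its carbonyl carbon, C1, is double-bonded to O8 and carries two further groups: the trimethylsilyl group, attached through Si9, and the cyclobutyl group, attached through one ring carbon. Si9 bears three methyl groups, and C1 is its fourth neighbour. O8 is terminal, with C1 as its sole partner. The cyclobutyl group is a ring of four carbons: the ring carbon attached to C1 carries one hydrogen, and the other three are methylene groups. No hydrogen sits on C1, O8 or Si9.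

The product, `C[Si:9](C)(C)[O:8][C:1]C1CCC1`, holds the same atoms in a new arrangement. Si9 is now bound to O8 and keeps its three methyl groups, so O8 links silicon to C1. C1 keeps the cyclobutyl group and O8, and is drawn with just these two bonds and no hydrogen. Neither structure bears a formal charge.

Reading from one structure to the other gives the account of the step. One bond forms and one bond breaks, and both of them end at silicon. Si9-O8 forms as a new bond. Si9-C1 breaks. C1-O8 drops to a single bond. Si9 travels between two atoms that are directly bonded to each other, and its three methyl groups travel with it. The bond from C1 to the cyclobutyl group and all the bonds of that ring are drawn alike on both sides. The path therefore runs from the carbonyl compound, with silicon on carbon, to the structure with silicon on oxygen, and the question for the saddle point concerns the two bonds at Si9.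

Energies are electronic, at B3LYP-D3(BJ)/def2-SVP in the gas phase, counted from the minimum at the reactant end of the path; how far a bond has come means the share made of its change in Wiberg bond order between the path's two ends. 37.2 kcal/mol is the barrier, +30.7 kcal/mol the reaction energy. The saddle point has Si9-O8 at 1.87 Å (bond order 0.42) and Si9-C1 at 2.06 Å (bond order 0.47). At the saddle point the two forming and breaking bonds have come 53% of their way on the mean; its class, 50 steps computed alike, has a median of 56%, with eight of ten from 50% to 62%: this step lies inside that span. Cut in two at their median reaction energy, +32.5 kcal/mol, these steps part so: the less uphill half has its saddle points at a median of 51%, the other half at 58%: in this class the bonds have come less far at the saddle points of the less uphill steps; this step is of the less uphill half. Its class beside two others computed alike, in the order of their median reaction energies; each gives that median and the median of how far the bonds have come at the saddle points: a Diels-Alder reaction, 3,898 steps: -35.0 kcal/mol, 35%; a transfer of two hydrogens from an amine borane to an imine, 54 steps: -19.8 kcal/mol, 38%; this step's class, 50 steps: +32.5 kcal/mol, 56%. Within 6 points of the median of this step's class: there lie eight of ten or more of its steps, and so much a next step of the class has to allow for; less far the less uphill that next step is. On the same geometries the more reliable ωB97M-V/def2-TZVP gives this step a barrier of 30.0 kcal/mol and a reaction energy of +24.1 kcal/mol. At ωB97M-V/def2-TZVP the median reaction energy for this step's class would be about +26 kcal/mol in place of +32.5 kcal/mol.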